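`CC(C)O/[C:5](=[CH:1]/[O:7][C:3](C)=O)[C:4](C)=[O:8]>>CC(C)O/[C:5]([CH:1]=[O:7])=[C:4](\C)[O:8][C:3](C)=O`

`CC(C)C/[C:5](=[CH:1]/[O:7][C:3](C)=O)[C:4](C)=[O:8]>>CC(C)C/[C:5]([CH:1]=[O:7])=[C:4](\C)[O:8][C:3](C)=O`

The two reactions drawn here belong to one class: read from left to right, each is a 1,5-shift of an acyl group between the two oxygens of an enol ester of a 1,3-dicarbonyl compound.

Single change between the two: the group on C5, an isopropoxy group in the isopropoxy member and an isobutyl group in the isobutyl member. It is attached through oxygen in the isopropoxy member and through a methylene carbon in the isobutyl member. The rest of the drawing is shared. In each reactant, C5 also carries an acetyl group, with C4 as its carbonyl carbon and O8 as its carbonyl oxygen. C5 is double-bonded to C1, a carbon with one hydrogen. C1 bears O7, and O7 is esterified by a second acetyl group through its carbonyl carbon C3. The chain O7, C1, C5, C4, O8 links the two oxygens, with C5 as its middle atom. In both reactions O8-C3 forms and O7-C3 breaks. As drawn, C5-C1 drops to a single bond, C4-C5 rises to a double bond, C1-O7 rises to a double bond, and O8-C4 drops to a single bond. The varied group therefore sits next to C1 and C4, two bonds from each oxygen, on an atom that is in neither O8-C3 nor O7-C3. In each product, C1 is an aldehyde carbon on C5, and C4 bears its methyl group and the acetate oxygen O8.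

No structure is optimised anew for either level: the geometries are those of B3LYP-D3(BJ)/def2-SVP; no lower barrier is named where the two lie within 1.0 kcal/mol; for either member a barrier is the height above the reactant at its lowest located minimum; every barrier below is an electronic energy in the gas phase.

At M06-2X/def2-TZVP, the isopropoxy member has a barrier of 20.0 kcal/mol and the isobutyl member one of 21.1 kcal/mol; between the two lies a gap of 1.1 kcal/mol, the isopropoxy member being the lower.

The isopropoxy member comes to a barrier of 18.1 kcal/mol at ωB97M-V/def2-TZVP, the isobutyl member to one of 18.6 kcal/mol; with 0.5 kcal/mol between the two, the barriers are too close to call.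

The isopropoxy member's barrier moves by -1.9 kcal/mol from M06-2X/def2-TZVP to ωB97M-V/def2-TZVP, the isobutyl member's by -2.5 kcal/mol; the gap between the two, counted as the isobutyl member's barrier less the isopropoxy member's, changes from +1.1 kcal/mol to +0.5 kcal/mol, by 0.6 kcal/mol.

For the 311 pairs counted in this class, which 235 reactions make up, a gap moves by 0.2 kcal/mol in the median where a barrier moves by 2.3 kcal/mol (sizes alone), and by 0.4 kcal/mol or less in eight pairs of ten; where the gap is called at M06-2X/def2-TZVP, in 170 pairs, the order holds at ωB97M-V/def2-TZVP in 158, turns in none and is too close to call in 12; this pair is among those counted.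

Should a further pair of this class come up, the estimate of the gap at ωB97M-V/def2-TZVP is the gap at M06-2X/def2-TZVP, to within 0.4 kcal/mol in eight cases of ten; against a gap's 0.2 kcal/mol, a barrier's own median move is 2.3 kcal/mol: twice as much or more; what is counted is how the change of level carries through a pair, not the error of either level.

This pair's own move of the gap, 0.6 kcal/mol, lies beyond the 0.4 kcal/mol of eight in ten; and the order that is called at M06-2X/def2-TZVP cannot be called at ωB97M-V/def2-TZVP.

How often such an estimate holds was counted on some computed cases of the class; for further cases it may hold less often.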